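Note to self, the case as drawn: `FC(F)[CH2:5][OH:3].C/[CH:7]=[N:9]/C>>FC(F)[CH:5]=[O:3].C[CH2:7][NH:9]C`.

The alcohol is a primary one: its carbinol carbon C5 carries a difluoromethyl group, H5 and one further hydrogen, and O3 carries H3. Both fluorines sit on the carbon next to C5. The other partner is the N-methyl imine of acetaldehyde: C7 carries a methyl group and one hydrogen, and N9 carries a methyl group.

On the carbon side, H5 moves from C5 to C7: H5-C5 breaks and H5-C7 forms. On the heteroatom side, H3 moves from oxygen to nitrogen: O3-H3 breaks and H3-N9 forms. C5-O3 rises to a double bond, and C5 is now an aldehyde carbon. C7-N9 drops to a single bond, and the imine has become a secondary amine, with C7 a methylene group bearing H5 and N9 bearing the former H3.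

A card (the numbers of one class's reactions, counted together) of this reaction's class rests on 54 reactions that we have computed ourselves; each is, as drawn, an uncatalysed transfer of two hydrogens from an alcohol to an imine; without exception they pair an alkanol, a primary alcohol, or a secondary alcohol with a methyl group on the carbinol carbon, with an imine of formaldehyde, an N-methyl aldimine of another aldehyde or an imine of acetone; their size: 7 to 11 non-hydrogen atoms in all. Measured from the separated molecules, every barrier here is an electronic energy at ωB97M-V/def2-TZVP//B3LYP-D3(BJ)/def2-SVP in the gas phase. Eight of ten barriers of the card lie between 28.1 kcal/mol and 31.3 kcal/mol; the median is 29.4 kcal/mol. Estimating each member by the median of all the others gives a mean absolute error of 1.0 kcal/mol, and 85% of the members come out within two kcal/mol. Without this reaction in the count the card's median, its estimate, is 29.5 kcal/mol. This reaction's own calculation finds a barrier of 28.2 kcal/mol. Against the card's middle eight tenths this barrier lies at the span's lower edge, within 0.1 kcal/mol of that end. By 1.3 kcal/mol the estimate is too high: a miss larger than the card's mean error, 1.0 kcal/mol. At the saddle point, for H5-C7 the card's middle eight tenths run from 1.51 Å to 1.54 Å, the card's estimate is 1.53 Å, the calculated length 1.55 Å; for H3-N9 the card's middle eight tenths run from 1.10 Å to 1.16 Å, the card's estimate is 1.14 Å, the calculated length 1.09 Å; for H5-C5 the card's middle eight tenths run from 1.26 Å to 1.29 Å, the card's estimate is 1.28 Å, the calculated length 1.26 Å; for O3-H3 the card's middle eight tenths run from 1.32 Å to 1.47 Å, the card's estimate is 1.37 Å, the calculated length 1.52 Å.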